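Two bonds have to be made in `CCC[C:7]#[N+:6][S-:3].c1csc([CH:5]=[CH2:8])c1>>CCC[C:7]1=[N:6][S:3][CH2:8][C@@H:5]1c1cccs1`: C7-C5 and S3-C8. On the left, C7 carries the propyl chain and is triple-bonded to N6, and N6 carries S3, with a formal plus charge on N6 and a formal minus charge on S3. The partner has a double bond between C5 and C8; C5 bears the thiophene ring, and C8 is the methylene end. No bond breaks outright. C5-C8 drops to a single bond, and C7-N6, triple as drawn on the left, is double as drawn on the right. S3 stays on N6, the propyl chain stays on C7, and the thiophene ring stays on C5. The drawn product holds a five-membered ring with one sulfur and one nitrogen in it, and its formal charges are gone.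

As drawn, from left to right, this step is a 1,3-dipolar cycloaddition of a nitrile sulfide to an alkene.

Two conventions hold for what comes. Energies are given in electronic energy at B3LYP-D3(BJ)/def2-SVP in the gas phase, unless something else is named, and a barrier is counted from the complex of the two partners. By bond order is meant the Wiberg bond order in the IAO basis, by charge the IAO charge.

The two partners have to pass a saddle point on the way to the ring. Where does the transition state lie? The transition state comes at 45% of the stretch of the path in which the bonds change. Judged by how far the bond changes have come, the transition state is early. The atoms to watch are C7 and C5, and S3 and C8: 45% into the stretch of the path in which the bonds change, the electronic energy at B3LYP-D3(BJ)/def2-SVP in the gas phase stands at 11.5 kcal/mol above the complex of the two partners; C7-C5 is 2.26 Å long (bond order 0.28), S3-C8 is 2.58 Å long (0.34).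

How high is that saddle point? The calculation finds a barrier in electronic energy above the complex of the two partners at B3LYP-D3(BJ)/def2-SVP in the gas phase that comes to 11.5 kcal/mol. Beside it stands a barrier in electronic energy above the complex of the two partners at ωB97M-V/def2-TZVP//B3LYP-D3(BJ)/def2-SVP in the gas phase that comes to 14.2 kcal/mol.

A step drawn with two new bonds, C7-C5 and S3-C8, leaves open how the energy runs between the two ends. How many stages does the path have? The path has a single stage.

The ring needs both C7-C5 and S3-C8. Do they change together or one after the other? C7-C5 is half changed at 58% of the stretch of the path in which the bonds change, and S3-C8 is half changed at 55% of that stretch.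

Which lengths and bond orders do C7-C5 and S3-C8 reach on the far side of the saddle point? 74% into the stretch of the path in which the bonds change, the electronic energy at B3LYP-D3(BJ)/def2-SVP in the gas phase stands at 1.2 kcal/mol below the complex of the two partners; C7-C5 is 1.86 Å long (bond order 0.72), S3-C8 is 2.32 Å long (0.73). The point at 74% of that stretch is not the path's end: its energy stands 29.6 kcal/mol above the minimum at the product end of the path. The step has a reaction energy of -30.8 kcal/mol in electronic energy between the minima at the two ends of the path at B3LYP-D3(BJ)/def2-SVP in the gas phase. B3LYP-D3(BJ)/def2-SVP puts this step's reaction energy too high: on the same geometries ωB97M-V/def2-TZVP gives -40.3 kcal/mol.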